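`O=[S@@:5]1[CH2:2][CH:8]=[CH:7][C@H:6](C2CCC2)[O:1]1`

C2-S5 and C6-O1 are the two bonds that have to break in `O=[S@@:5]1[CH2:2][CH:8]=[CH:7][C@H:6](C2CCC2)[O:1]1>>O=[S:5]=[O:1].C1CC(/[CH:6]=[CH:7]/[CH:8]=[CH2:2])C1`. As drawn, from left to right, this step is a retro-hetero-Diels-Alder loss of sulfur dioxide from a sultine to a diene.

What is the starting molecule? `O=[S@@:5]1[CH2:2][CH:8]=[CH:7][C@H:6](C2CCC2)[O:1]1` is a ring of six atoms as drawn, running S5, C2, C8, C7, C6, O1 and back to S5. S5 sits between the methylene carbon C2 and the ring oxygen O1, and it carries a second oxygen, outside the ring, by a double bond. C8 and C7 are joined by the one carbon-carbon double bond of the ring. O1 links S5 to C6.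

What sits on the reacting atoms? C6 bears one hydrogen and a cyclobutyl group, and it is the one ring carbon with a substituent. The cyclobutyl group is joined to C6 through one carbon of its four-membered ring, and that ring is drawn intact on both sides of the arrow. C2 bears two hydrogens, C8 and C7 one hydrogen each. C2 and C6 each stand next to the double bond of the ring. S5 and C6 are both drawn as stereocentres.

What comes out? `O=[S:5]=[O:1]` is sulfur dioxide, and it holds S5, O1 and the second oxygen. `[CH2:2]=[CH:8]/[CH:7]=[CH:6]/C1CCC1` is the diene, with the chain C6, C7, C8, C2, the cyclobutyl group still on C6, and the double bond between C6 and C7 drawn trans.

What happens to the bonds that stay? No bond forms between atoms that stand apart in the reactant. C2-C8 rises to a double bond, and so does C7-C6. C8-C7 drops to a single bond. O1-S5 rises to a double bond, so the sulfur ends with two double bonds to oxygen.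

What shape do the reacting atoms take on the way? At the saddle point of the calculation they form a ring of six atoms, and the shape is endo.

How much of the change in the two breaking bonds has happened at that saddle point, and where does this step stand among its like?

At B3LYP-D3(BJ)/def2-SVP in the gas phase: electronic energies, counted from the minimum at the reactant end of the path; a bond's progress is the share made of its change in Wiberg bond order between the path's two ends. The step has a barrier of 19.1 kcal/mol and a reaction energy of +7.8 kcal/mol. At the saddle point C2-S5 measures 2.24 Å (bond order 0.43) and C6-O1 measures 1.98 Å (bond order 0.38).

On the mean the two breaking bonds have come 56% of their way at the saddle point; the 276 steps of its class computed alike show a median of 55%, eight of ten between 53% and 57%: this step lies at the upper edge of that span, within a point of its end. These steps split at their median reaction energy, +7.3 kcal/mol: the less uphill half has its saddle points at a median of 54%, the other half at 56%: in this class the bonds have come less far at the saddle points of the less uphill steps; this step is of the more uphill half. Three classes, computed alike and ordered by their median reaction energies, each with that median and, behind it, the median of how far the bonds have come at its saddle points: a 1,3-dipolar cycloaddition of an azide to an alkyne, 204 steps: -66.6 kcal/mol, 22%; a transfer of two hydrogens from an amine borane to an imine, 82 steps: -20.6 kcal/mol, 38%; this step's class, 276 steps: +7.3 kcal/mol, 55%. On a next step of this step's class allow for 2 points to either side of the class's median: eight of ten or more of its steps lie within that; less far the less uphill that next step is.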